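Two bonds have to break in `C[C:8]1=[C:6](OC(F)(F)F)[N:5](C)[C:3](=[O:4])[C:2]1=O>>C[C:8](/[C:6](OC(F)(F)F)=[N:5]/C)=[C:2]=O.[C-:3]#[O+:4]`: N5-C3 and C3-C2. C3 is bonded to N5 and to C2, so losing both bonds frees C3 with its oxygen O4. The ring as drawn has five atoms: C2, C3, N5, C6 and C8. Taking C3 out opens that ring. The chain left behind runs from N5 through C6 and C8 to C2. Four further bonds change order. N5-C6 rises to a double bond. C8-C6 drops to a single bond. C2-C8 rises to a double bond, and C2 keeps its own oxygen. C3-O4 rises to a triple bond in the carbon monoxide on the right. The methyl groups on N5 and C8 stay in place, and so does the trifluoromethoxy group on C6.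

The step drawn here, read from left to right, is a loss of carbon monoxide from a pyrrole-2,3-dione to an imidoylketene.

I have the bookkeeping, so now the questions. How high is the saddle point above the reactant? What reaction energy goes with it? How far does each number differ from level to level?

The saddle point and the minima on both sides were optimised at B3LYP-D3(BJ)/def2-SVP. Every other level here is a single point on those geometries.

I need an energy scale now: what follows is electronic energy at B3LYP-D3(BJ)/def2-SVP in the gas phase wherever nothing else is named, with each barrier counted from the reactant at its lowest located minimum. For the saddle point, the calculation has a barrier in electronic energy above the reactant at its lowest located minimum at B3LYP-D3(BJ)/def2-SVP in the gas phase that comes to 44.3 kcal/mol. Across the step I get a reaction energy of 35.4 kcal/mol in electronic energy between the separate, relaxed molecules of the two sides at B3LYP-D3(BJ)/def2-SVP in the gas phase.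

I turn to the next set of single points, taken on those same structures. They give the saddle point a barrier in electronic energy above the reactant at its lowest located minimum at M06-2X/6-311+G(d,p)//B3LYP-D3(BJ)/def2-SVP in the gas phase that comes to 41.6 kcal/mol. The two sides of the step stand at a reaction energy of 24.9 kcal/mol in electronic energy between the separate, relaxed molecules of the two sides at M06-2X/6-311+G(d,p)//B3LYP-D3(BJ)/def2-SVP in the gas phase. How does that barrier stand against the one I started with? Going from B3LYP-D3(BJ)/def2-SVP to M06-2X/6-311+G(d,p)//B3LYP-D3(BJ)/def2-SVP, in electronic energy in the gas phase, lowers the barrier, counted from the reactant at its lowest located minimum, by 2.7 kcal/mol.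

One more set of single points remains, on the same structures. Here the saddle point has a barrier in electronic energy above the reactant at its lowest located minimum at ωB97X-D/def2-TZVP//B3LYP-D3(BJ)/def2-SVP in the gas phase that comes to 45.9 kcal/mol. For the two sides I write down a reaction energy of 29.1 kcal/mol in electronic energy between the separate, relaxed molecules of the two sides at ωB97X-D/def2-TZVP//B3LYP-D3(BJ)/def2-SVP in the gas phase. I ask the same question of this barrier. Going from B3LYP-D3(BJ)/def2-SVP to ωB97X-D/def2-TZVP//B3LYP-D3(BJ)/def2-SVP, in electronic energy in the gas phase, raises the barrier, counted from the reactant at its lowest located minimum, by 1.6 kcal/mol.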